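`CC[S:7]([CH2:2][CH3:5])=[N:9]C(=O)c1ccoc1`

You ask: how high is the barrier when this sulfilimine gives up ethylene, and what should you allow for on a step like it? Start with the groups on the reacting atoms. S7 bears two ethyl groups and a double bond to N9. N9 carries an acyl group: a carbonyl carbon joined to a furan, a ring of five atoms with one oxygen, through a ring carbon that is not next to that oxygen. One ethyl group on S7 is the reacting one: its methylene carbon C2 is bonded to S7, and its methyl carbon C5 holds H5. The reaction as drawn is `CC[S:7]([CH2:2][CH3:5])=[N:9]C(=O)c1ccoc1>>[CH2:5]=[CH2:2].CC[S:7][NH:9]C(=O)c1ccoc1`. The step drawn here, read from left to right, is a syn elimination of a sulfilimine over five centres, the nitrogen taking the beta hydrogen, giving an alkene and a sulfenamide. Three drawn bonds are involved: H5-C5 breaks, H5-N9 forms, and C2-S7 breaks. C5-C2 rises to a double bond, and this carbon pair leaves as ethylene. In the sulfenamide, S7 now holds one ethyl group and a single bond to N9, and N9 bears the former H5 and the acyl group. Geometries from B3LYP-D3(BJ)/def2-SVP; on them electronic energies in the gas phase, barriers from the reactant at its lowest located minimum. This step's barrier reads 35.3 kcal/mol at M06-2X/def2-TZVP and 36.2 kcal/mol at ωB97M-V/def2-TZVP, a move by +0.9 kcal/mol. In its class 95 steps are computed alike, median move +1.2 kcal/mol; the middle eight tenths reach from +0.8 kcal/mol to +1.6 kcal/mol: this step lies inside that span. What to allow for on a next step of this class computed alike: 0.4 kcal/mol around the barrier at M06-2X/def2-TZVP with the class's median added, as in eight of ten or more of these steps. Before anything is added, this step's two barriers stand 0.9 kcal/mol apart; counting the median in, the sum is 36.5 kcal/mol, the distance 0.3 kcal/mol: within the allowance. This step is itself among the 95 steps counted.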